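`[F-:6].Cc1ccc([CH2:2][Br:9])cc1`

As drawn, the carbon at which everything happens, C2, is a methylene carbon that carries the bromine Br9 and is joined directly to a benzene ring; a methyl group sits on the ring carbon opposite. The other reactant is a bare anion, and partner A is `[F-:6]`, which bears F6, and partner B is `Cc1ccc([CH2:2][Br:9])cc1`, which bears C2 and Br9. The whole step is `[F-:6].Cc1ccc([CH2:2][Br:9])cc1>>Cc1ccc([CH2:2][F:6])cc1.[Br-:9]`. Only two bonds are involved. F6-C2 forms. C2-Br9 breaks, and the bromine leaves with the negative charge that the fluorine brought.

What would one anticipate from these structures alone? The forecaster pictured a bimolecular substitution in which the bromine-bearing bond should stretch while the new bond is made. The forecaster reasoned that the ring next to the central carbon could spread out the partial charge arising there, and that the methyl group would help slightly in the same direction. The forecaster thought that the anion should attack readily in a polar aprotic continuum, and that the saddle point would be reached with the fluorine still distant from the carbon. For the height of the climb from the complex it expected a middling value. The forecaster argued that a good leaving group on such a carbon should depart to a greater degree than the new bond is made.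

The geometry of the saddle point comes next. The optimised structure shows F6-C2 at 2.25 Å and C2-Br9 at 2.48 Å at the transition state, with an angle F6-C2-Br9 of 161° at the transition state. For reference, the path has C2-Br9 measuring 2.03 Å at the reactant end of the path and F6-C2 measuring 1.43 Å at the product end of the path. On the fluorine side, the blind forecast of 2.00 Å for F6-C2 at the transition state is 0.25 Å shorter than the calculated value. The forecast of 2.40 Å for C2-Br9 is 0.08 Å shorter than the calculated value and counts as a hit.

How far has each bond come at this point? A convention is needed here: by bond order is meant the Wiberg bond order in the IAO basis, by charge the IAO charge, at B3LYP-D3(BJ)/ma-def2-SVP (with p functions on hydrogen). In these terms F6-C2 stands at 22% of its change in bond order at the transition state, and C2-Br9 stands at 47% of its change in bond order. Regarding the two bonds set against each other, the blind forecast that C2-Br9 would be further along than F6-C2 at the transition state holds: C2-Br9 is further along than F6-C2 at the transition state. Followed over its whole course, the path has a single stage, and along the path C2-Br9 changes before F6-C2. The charges tell where the electrons are meanwhile. The bromine goes from a charge of -0.17 e on Br9 at the reactant end of the path to a charge of -0.60 e on Br9 at the transition state. The fluorine goes from a charge of -1.00 e on F6 at the reactant end of the path to a charge of -0.85 e on F6 at the transition state. As to its place between the two ends, the saddle point is early.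

Only now do the energies enter, and their convention is stated once: energies are given in electronic energy at ωB97M-V/def2-TZVP//B3LYP-D3(BJ)/ma-def2-SVP (with p functions on hydrogen) in a conductor-like polarizable continuum model of acetonitrile, unless something else is named, and a barrier is counted from the complex of the two partners; the geometries were optimised in that medium too. The step ends with a reaction energy in electronic energy between the minima at the two ends of the path at ωB97M-V/def2-TZVP//B3LYP-D3(BJ)/ma-def2-SVP (with p functions on hydrogen) in a conductor-like polarizable continuum model of acetonitrile that comes to -29.2 kcal/mol. The calculation gives an 8.1 kcal/mol barrier in electronic energy above the complex of the two partners at ωB97M-V/def2-TZVP//B3LYP-D3(BJ)/ma-def2-SVP (with p functions on hydrogen) in a conductor-like polarizable continuum model of acetonitrile. Concerning that height, the blind forecast of 14.0 kcal/mol for the barrier in electronic energy above the complex of the two partners at ωB97M-V/def2-TZVP//B3LYP-D3(BJ)/ma-def2-SVP (with p functions on hydrogen) in a conductor-like polarizable continuum model of acetonitrile lies 5.9 kcal/mol over the calculated value.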